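`CC(C)/[CH:7]=[S+:5]/[O-:8].C[C:2](c1ncco1)=[CH2:4]>>CC(C)[C@H:7]1[S:5][O:8][C@:2](C)(c2ncco2)[CH2:4]1`

`CC(C)/[CH:7]=[S+:5]/[O-:8].C[C:2](C1CC1)=[CH2:4]>>CC(C)[C@H:7]1[S:5][O:8][C@:2](C)(C2CC2)[CH2:4]1`

Each of the two reactions drawn here, read from left to right, is a 1,3-dipolar cycloaddition of a sulfine (a thiocarbonyl oxide) to an alkene.

The single change between the two drawings is the group on C2. The oxazol-2-yl member carries a five-membered ring of three carbons, one nitrogen and one oxygen there, joined to C2 through the ring carbon that lies between the nitrogen and the oxygen. The cyclopropyl member carries a ring of three carbons in that place. All the rest is common to the two. The sulfine is the same molecule in each: C7 bears an isopropyl group and one hydrogen and is double-bonded to S5, which holds the positive charge as drawn, while O8 on sulfur holds the negative charge. The alkene has a bare methylene end, C4, double-bonded to C2, and C2 also bears a methyl group. Two bonds form: C7-C4 and O8-C2. C7-S5 drops to a single bond, and C4-C2 drops to a single bond. No atom leaves. The changed group sits directly on C2, an atom that gains a bond. Each product is a neutral five-membered ring running S5, O8, C2, C4, C7 and back to S5, with the isopropyl group on C7 and the methyl group and the changed group on C2.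

The numbers compared are electronic energies in the gas phase; each structure is the one optimised at B3LYP-D3(BJ)/def2-SVP, whatever the level of its energy; no lower barrier is named where the two lie within 1.0 kcal/mol; for either member a barrier is the height above the separated molecules. Each member's transition state is the endo one; the exo paths are not compared here. Endo and exo go by the alkene's methyl group here, and not by the group that is varied. At B3LYP/def2-SVP, the oxazol-2-yl member has a barrier of 13.7 kcal/mol and the cyclopropyl member one of 16.2 kcal/mol, a gap of 2.5 kcal/mol with the oxazol-2-yl member as the lower. The barriers at B3LYP-D3(BJ)/def2-SVP are 3.6 kcal/mol for the oxazol-2-yl member and 6.0 kcal/mol for the cyclopropyl member: the two lie 2.4 kcal/mol apart, and the oxazol-2-yl member has the lower barrier. From B3LYP/def2-SVP to B3LYP-D3(BJ)/def2-SVP the oxazol-2-yl member's barrier moves by -10.1 kcal/mol and the cyclopropyl member's by -10.2 kcal/mol; with its sign, as the cyclopropyl member's barrier less the oxazol-2-yl member's, the gap reads +2.5 kcal/mol and then +2.4 kcal/mol: a move of 0.1 kcal/mol. Over 435 counted pairs, made of 354 reactions of this class, a single barrier moves by a median of 10.2 kcal/mol, the gap of a pair by a median of 0.6 kcal/mol, signs left aside; eight of ten gaps stay within 1.1 kcal/mol; 280 of the pairs have a gap that is called at B3LYP/def2-SVP: at B3LYP-D3(BJ)/def2-SVP the order is kept in 250 of these, turned round in none and too close to call in 30; this pair is one of those counted. As for a further pair of this class, the gap at B3LYP-D3(BJ)/def2-SVP is usually found within 1.1 kcal/mol of the gap at B3LYP/def2-SVP; against a gap's 0.6 kcal/mol, a barrier's own median move is 10.2 kcal/mol: twice as much or more; the 1.1 kcal/mol comes from the spread of the gaps' moves and says nothing of the error of either level. The gap of this pair moves by 0.1 kcal/mol, which lies within the 1.1 kcal/mol that covers eight cases of ten; the oxazol-2-yl member has the lower barrier at B3LYP/def2-SVP and at B3LYP-D3(BJ)/def2-SVP alike: the order holds.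

How often such an estimate holds was counted on some computed cases of the class; for further cases it may hold less often.

A basis as small as def2-SVP describes oxidised sulfur poorly. The barriers are better taken from ωB97M-V/def2-TZVP, which on the same geometries gives 15.5 kcal/mol for the oxazol-2-yl member and 16.5 kcal/mol for the cyclopropyl member. By those values the two barriers are too close to rank.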